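What barrier, what lengths of the two forming bonds and what position of the transition state belong to the step `C[C:6](=[O:7])[CH:3]=[C:2]=[O:5].N#C[C:1]#[C:4]C#N>>C[c:6]1[o:7][c:1](C#N)[c:4](C#N)[c:2](=[O:5])[cH:3]1`?

On seeing the structures, the forecaster reasoned that the four atoms O7, C6, C3 and C2 would act as one unit and the alkyne carbons C1 and C4 as the other. The step drawn here, read from left to right, is a [4+2] cycloaddition of an alpha-oxoketene with an alkyne to a 4H-pyran-4-one. In the drawn reactants, partner A is `C[C:6](=[O:7])[CH:3]=[C:2]=[O:5]`, which bears C2, C3, O5, C6 and O7, and partner B is `N#C[C:1]#[C:4]C#N`, which bears C1 and C4. C6 carries a methyl group and a double bond to O7. C3 carries the one hydrogen and links C6 to C2, and C2 is the ketene carbon, doubly bonded to O5. C1 and C4 are joined by the triple bond, and each carries a cyano group. Two bonds form, O7-C1 and C2-C4, so a ring closes. Read around the ring of the product, the atoms run O7, C1, C4, C2, C3, C6 and back to O7, and O5 stays outside the ring on C2.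

The forecaster reasoned that the two cyano groups would pull electron density from the alkyne, and that this alkyne would pair poorly with partner A. That poor pairing should raise the barrier. It argued that the ready approach of the two molecules and the reactive ketene centre should restrain it. The loss of freedom as two separate molecules become one should add to the climb. The forecaster expected both forming bonds to be still long at the transition state, with C2-C4 the shorter of the two since C2 looked like the most reactive site. It pictured that transition state in the middle of the path.

Now the calculation. The path has a single stage, and its saddle point carries a single imaginary frequency of 422i cm-1. The optimised transition state has O7-C1 at 1.92 Å at the transition state. The forecast of 2.35 Å for O7-C1 came out 0.43 Å too long. The same bond ends as O7-C1 at 1.35 Å at the product end of the path. The other forming bond shows C2-C4 at 2.37 Å at the transition state. The forecast of 2.15 Å for C2-C4 came out 0.22 Å too short. That bond ends as C2-C4 at 1.50 Å at the product end of the path. Turning to how the atoms move, of the stretching of the two forming bonds in the imaginary mode, O7-C1 makes up 40%, and of the stretching of the two forming bonds in the imaginary mode, C2-C4 makes up 60%.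

Bond orders are Wiberg bond orders in the IAO basis and charges are IAO charges, at B3LYP-D3(BJ)/def2-SVP. How far have the bonds come at the saddle point? The two forming bonds stand at a bond order of 0.35 for O7-C1 at the transition state and a bond order of 0.17 for C2-C4. Inside partner A the structure has a bond order of 1.25 for C6-C3, a bond order of 1.52 for O7-C6 and a bond order of 1.43 for C3-C2. Beside these stand a bond order of 2.10 for C2-O5 and, in partner B, a bond order of 2.19 for C1-C4. O7-C1 has covered 32% of the way to its product bond order, and C2-C4 has covered 17% of the way to its product bond order. The two forming bonds have made 24% of their change in bond order on average, with a synchronicity of 0.69 at the transition state. The blind forecast that the transition state would be central does not hold: the transition state is early.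

Which way does charge pass between the two molecules? The frontier orbitals supply the starting point, with the HOMO of partner A at -7.1 eV at B3LYP-D3(BJ)/def2-SVP and the LUMO of partner B at -3.3 eV at B3LYP-D3(BJ)/def2-SVP. Opposite them stand the HOMO of partner B at -9.1 eV at B3LYP-D3(BJ)/def2-SVP and the LUMO of partner A at -1.7 eV at B3LYP-D3(BJ)/def2-SVP. The gap from the HOMO of partner B to the LUMO of partner A at B3LYP-D3(BJ)/def2-SVP, 7.4 eV, is larger than the gap from the HOMO of partner A to the LUMO of partner B at B3LYP-D3(BJ)/def2-SVP, 3.7 eV. At the saddle point, partner A has given up 0.15 e of charge at the transition state, and partner B has taken up 0.15 e of charge at the transition state. Atom by atom, the carbonyl oxygen pairs O7 with a charge of -0.45 e at the reactant end of the path with O7 with a charge of -0.37 e at the transition state. The ketene carbon pairs C2 with a charge of 0.50 e at the reactant end of the path with C2 with a charge of 0.48 e at the transition state. On the alkyne, the carbon that meets the oxygen pairs C1 with a charge of 0.03 e at the reactant end of the path with C1 with a charge of 0.09 e at the transition state. Its neighbour pairs C4 with a charge of -0.01 e at the reactant end of the path with C4 with a charge of -0.14 e at the transition state.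

Two energies remain, the balance of the whole step and the climb to its saddle point. What follows is free energy (low modes after Grimme, 1 M) at ωB97X-D/def2-TZVP on geometries from B3LYP-D3(BJ)/def2-SVP in the gas phase wherever nothing else is named, with each barrier counted from the separated molecules. For the balance, the calculation gives a -37.3 kcal/mol reaction energy in free energy (low modes after Grimme, 1 M) between the separate, relaxed molecules of the two sides at ωB97X-D/def2-TZVP//B3LYP-D3(BJ)/def2-SVP in the gas phase. The climb comes out as a 34.1 kcal/mol barrier in free energy (low modes after Grimme, 1 M) above the separated molecules at ωB97X-D/def2-TZVP//B3LYP-D3(BJ)/def2-SVP in the gas phase. The blind forecast of 27.0 kcal/mol for the barrier in free energy (low modes after Grimme, 1 M) above the separated molecules at ωB97X-D/def2-TZVP//B3LYP-D3(BJ)/def2-SVP in the gas phase came out 7.1 kcal/mol too low.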